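`C[CH:3]=[O:8].[H]/N=C\[C:4](C)=[CH2:1]`

Look at the two drawn molecules with nothing but the structures to go on. The forecaster thought at once of the product, in which C3 is left as a formally negative carbon doubly bonded to a formally positive O8. It reasoned that nothing nearby would steady such a carbon. The forecaster argued that a lone methyl group on C3 would do little for it. It reasoned that the imine nitrogen beyond C4 would be too remote to spread any charge. The forecaster also judged that saturating C4 would cost the second molecule its conjugation. The product was therefore expected to lie high above the separated molecules, and the climb to it was expected to be steep.

What should the saddle point look like, on that reasoning? The forecaster inferred that a transition state on the way to so costly a product should look like that product. The hydrogen was expected to be stretched away from the carbon it leaves, and the forecaster pictured it closer to the carbon that receives it.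

Now let us set the scene properly. The names you need: partner A is `C[CH:3]=[O:8]`, which bears C3, H3 and O8, and partner B is `[H]/N=C\[C:4](=[CH2:1])C`, which bears C1 and C4. The whole step, with its labels, is `C[CH:3]=[O:8].[H]/N=C\[C:4](C)=[CH2:1]>>[H]/N=C\[CH:4](C)[CH2:1]/[O+:8]=[C-:3]/C`. Read the changes off the drawing. H3 is the aldehyde hydrogen. The bond C3-H3 breaks. The bond C4-H3 forms, and H3 ends on the carbon that carries the methyl group. The bond O8-C1 forms at the methylene end. Count the reacting atoms with me: C3, H3, C4, C1, O8. At the transition state they make a ring of five atoms.

Where does the hydrogen sit at the saddle point? In the optimised structure you find C4-H3 at 1.24 Å at the transition state. For this new bond to carbon, the forecast of 1.35 Å for C4-H3 is 0.11 Å longer than the calculated value and counts as a hit. For reference, the same contact ends as C4-H3 at 1.11 Å at the product end of the path.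

And the bond that H3 leaves? It starts as C3-H3 at 1.12 Å at the reactant end of the path, and the saddle point has C3-H3 at 1.64 Å at the transition state. The forecast of 1.45 Å for C3-H3 is 0.19 Å shorter than the calculated value.

The oxygen end belongs to the same geometry: the calculation places O8-C1 at 1.80 Å.

Lengths are one measure of how far a bond has come; bond orders are another. A word on terms: by bond order is meant the Wiberg bond order in the IAO basis, by charge the IAO charge, at B3LYP-D3(BJ)/def2-SVP. Counted this way, C3-H3 has made 67% of its change in bond order at the transition state, and C4-H3 has made 65% of its change in bond order. At the oxygen end, O8-C1 has made 63% of its change in bond order. Over all of them, on average the three forming and breaking bonds stand at 65% of their change in bond order. Does the path break up into separate events? In the computed path, along the path the bonds change in one stage. What does that say about the position of the saddle point? On that question, the blind forecast that the transition state would be late holds: the saddle point is late.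

Only the height is left. You need the convention before any energy: the level is ωB97M-V/def2-TZVP//B3LYP-D3(BJ)/def2-SVP in the gas phase and the energies are given in electronic energy, unless something else is named; a barrier is counted from the separated molecules. The climb comes out as a 53.4 kcal/mol barrier in electronic energy above the separated molecules at ωB97M-V/def2-TZVP//B3LYP-D3(BJ)/def2-SVP in the gas phase. As to this height, the blind forecast of 65.0 kcal/mol for the barrier in electronic energy above the separated molecules at ωB97M-V/def2-TZVP//B3LYP-D3(BJ)/def2-SVP in the gas phase lies 11.6 kcal/mol over the calculated value.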